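`F[C:6]([CH:5]=[CH2:2])=[CH2:8].COC(=O)[C:3](CO)=[CH2:4]`

Look at the ring of six reacting atoms with me: C2, C5, C6 and C8 come from the diene `C=CC(=C)F`, C3 and C4 from the alkene `C=C(CO)C(=O)OC`. Written with labels, the step is `F[C:6]([CH:5]=[CH2:2])=[CH2:8].COC(=O)[C:3](CO)=[CH2:4]>>COC(=O)[C@@:3]1(CO)[CH2:2][CH:5]=[C:6](F)[CH2:8][CH2:4]1`. What has to happen? Two new bonds close the ring: C2-C3 forms and C8-C4 forms. Inside the diene, C2-C5 drops to a single bond, C6-C8 drops to a single bond, and C5-C6 rises to a double bond. In the alkene, C3-C4 drops to a single bond. The fluorine stays on C6, while the ester group and the hydroxymethyl group stay on C3, which ends up as a carbon with four different neighbours in `COC(=O)[C@@]1(CO)CC=C(F)CC1`. The saddle point found is the exo one, with the diene s-cis.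

Now you ask me: how high is the barrier? I must ask you back: the barrier in which kind of energy? One saddle point can carry several numbers, and you need to know which one you are holding. A convention comes before any number: what follows is electronic energy at ωB97M-V/def2-TZVP on geometries from B3LYP-D3(BJ)/def2-SVP in the gas phase wherever nothing else is named, with each barrier counted from the separated molecules.

Start with the bare quantity. For this saddle point the calculation finds a barrier of 18.9 kcal/mol in electronic energy above the separated molecules at ωB97M-V/def2-TZVP//B3LYP-D3(BJ)/def2-SVP in the gas phase. What does the vibrational ground state do to it? Here going from electronic energy to electronic energy with zero-point energy at B3LYP-D3(BJ)/def2-SVP in the gas phase raises the barrier, counted from the separated molecules, by 1.4 kcal/mol. And the thermal terms? As for those, going from electronic energy to enthalpy at B3LYP-D3(BJ)/def2-SVP in the gas phase moves the barrier, counted from the separated molecules, by 0.8 kcal/mol, which counts as about the same. The step after that in the ladder is the one to watch: going from electronic energy to free energy (harmonic, 1 atm) at B3LYP-D3(BJ)/def2-SVP in the gas phase raises the barrier, counted from the separated molecules, by 14.3 kcal/mol. The resulting number is a barrier of 33.2 kcal/mol in free energy (harmonic, 1 atm) above the separated molecules at ωB97M-V/def2-TZVP//B3LYP-D3(BJ)/def2-SVP in the gas phase.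

How are the soft vibrations handled in that number? They are taken as harmonic. The treatment after Grimme lets the entropy of each vibration lie between that of a harmonic oscillator and that of a free rotor, leaning toward the rotor as the vibration gets softer, while zero-point energy and enthalpy remain harmonic. With it you obtain a barrier of 33.9 kcal/mol in free energy (low modes after Grimme, 1 atm) above the separated molecules at ωB97M-V/def2-TZVP//B3LYP-D3(BJ)/def2-SVP in the gas phase.

One choice remains, the standard state. With the Grimme treatment kept and the standard state changed, the computed value is a barrier of 32.0 kcal/mol in free energy (low modes after Grimme, 1 M) above the separated molecules at ωB97M-V/def2-TZVP//B3LYP-D3(BJ)/def2-SVP in the gas phase. Back with the harmonic treatment, the same change of standard state leaves you with a barrier of 31.3 kcal/mol in free energy (harmonic, 1 M) above the separated molecules at ωB97M-V/def2-TZVP//B3LYP-D3(BJ)/def2-SVP in the gas phase.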